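Both of today's channels share one reactant, `C1[C@H:3]([OH:7])[C@@H:5]1[C:9]#[N:2]`. What do you see in it? Three carbons make the ring: a methylene carbon, C3 and C5. C3 carries the hydroxyl group, O7 with its hydrogen H7. C5 carries the cyano group, C9 triple-bonded to N2. Each channel gives a single molecule as its product, and you can read both of them off the drawings.

Channel 1 is drawn as `C1[C@H:3]([OH:7])[C@@H:5]1[C:9]#[N:2]>>C([CH:3]=[O:7])[CH:5]=[C:9]=[NH:2]`. Read it bond by bond. N2-H7 forms and O7-H7 breaks: H7 sits on O7 in the reactant and on N2 in the product. C3-C5 breaks, and the ring opens. O7-C3 rises to a double bond, C5-C9 rises to a double bond, and C9-N2 drops to a double bond. The product is the open chain `[NH:2]=[C:9]=[CH:5]C[CH:3]=[O:7]`. At the transition state the reacting atoms N2, H7, O7, C3, C5 and C9 form a ring of six atoms.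

Channel 2 is drawn as `O[C@H]1C[C@H:5]1[C:9]#[N:2]>>O[C@H]1C[C@H:5]1[N+:2]#[C-:9]`. Here C5-N2 forms and C5-C9 breaks. The product is `[C-:9]#[N+:2][C@@H:5]1C[C@@H]1O`: C5 carries N2, and C9 is bonded to N2 alone, with a formal positive charge on N2 and a formal negative charge on C9. The ring and the hydroxyl group stand in it as in the reactant.

There is your fork. Channel 1 opens the ring and puts H7 on N2, with one bond forming and two breaking. Channel 2 keeps the ring and swaps the atom bonded to C5, with one bond forming and one breaking.

What is open? How far has each changing bond come at the saddle point? What barrier does each channel have? How do the two product sides compare? One convention before you answer: by bond order is meant the Wiberg bond order in the IAO basis, at B3LYP-D3(BJ)/def2-SVP on the data set's geometries.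

Take channel 1 now. The optimised structure has N2-H7 at 1.22 Å and O7-H7 at 1.33 Å and C3-C5 at 1.96 Å at the transition state of channel 1. How far has each bond changed? N2-H7 has made 56% of its change in bond order, and O7-H7 has made 59% of its change in bond order. On the ring bond, C3-C5 has made 59% of its change in bond order.

Turn to channel 2, with its two changing bonds at C5. The calculation finds C5-N2 at 1.86 Å and C5-C9 at 1.66 Å at the transition state of channel 2. And in bond order? C5-N2 has made 35% of its change in bond order, and C5-C9 has made 36% of its change in bond order.

Now the energies: energies are given in electronic energy at ωB97X-D3/def2-TZVP in the gas phase, unless something else is named, and a barrier is counted from the reactant as the data set optimised it. The energies at ωB97X-D3/def2-TZVP are those of the data set of Grambow, Pattanaik and Green; the set checked for each saddle point that the motion of the imaginary mode fits the bonds that change and reports no path followed down from any of them; bond orders, charges and any energy named at B3LYP-D3(BJ)/def2-SVP are ours, on the data set's geometries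

What barrier does each channel have? From channel 1 to channel 2 the barrier in electronic energy at ωB97X-D3/def2-TZVP in the gas phase (above the reactant as the data set optimised it) goes up by 26.9 kcal/mol, from 36.8 kcal/mol to 63.7 kcal/mol. No winner is named among these channels: the data set holds further channels from this reactant that are not told here.

What sets the two saddle points apart? Take it one question at a time. Where does each stand between reactant and product? The transition state of channel 1 is central, and the transition state of channel 2 is early. Of the two bonds at H7 in channel 1, which has come further? At the transition state of channel 1, O7-H7 and N2-H7 are about equally far along. And the two product sides? The reaction energy in electronic energy at ωB97X-D3/def2-TZVP in the gas phase (between the two sides as the data set optimised them) on channel 2, 22.8 kcal/mol, is higher than that on channel 1, 8.0 kcal/mol.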